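`CN[N:1]=[CH2:6].C[N:2](C)[CH2:5]C`

Consider first what sits on the reacting atoms. In the hydrazone, N1 carries a methylamino group and is joined by a double bond to C6, a bare methylene carbon. In the tertiary amine, N2 carries two methyl groups and an ethyl group, and C5 is the carbon of that ethyl group bound to N2. The reaction as drawn is `CN[N:1]=[CH2:6].C[N:2](C)[CH2:5]C>>CN[N:1]([CH2:6][N:2](C)C)[CH2:5]C`. On the right, N1 carries the ethyl group, the methylamino group and C6, and C6 links N1 to N2, which keeps its two methyl groups. Read off the drawing, two bonds form, N2-C6 and C5-N1. One bond breaks, C5-N2, and C6-N1 drops to a single bond. The ethyl group thus passes from N2 to N1, and the reacting atoms N1, C6, N2 and C5 form a ring of four atoms at the transition state.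

The forecaster reasoned that N2 should act as a good nucleophile toward the electrophilic carbon C6. That addition should build up positive charge on N2 and negative charge on N1. Transfer of C5 from N2 to N1 should then relieve the charge separation. The forecaster thought this alkyl transfer intrinsically costly. It reasoned that the migrating carbon would have to be partly bonded to both nitrogens at once in a cramped arrangement. The forecaster expected a barrier above those of ordinary nucleophilic additions. The forecaster concluded that N2-C6 should form before C5-N2 gives way, since the addition should be the easy part and the carbon migration the hard part. The forecaster expected a late transition state. The forecaster pictured a path in two stages: addition and then alkyl shift.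

The discussion now follows the path from the reactant end onward. The level is B3LYP-D3(BJ)/def2-SVP in the gas phase and the energies are given in electronic energy, unless something else is named; a barrier is counted from the complex of the two partners. Bond orders are Wiberg bond orders in the IAO basis and charges are IAO charges.

What there is to look at on the climb is the gap between N2 and C6, with the bond C5-N2 beside it. 25% into the stretch of the path in which the bonds change, the electronic energy at B3LYP-D3(BJ)/def2-SVP in the gas phase stands at 39.5 kcal/mol above the complex of the two partners; N2-C6 is 1.90 Å long (bond order 0.36), C5-N1 is 2.64 Å long (0.01), C5-N2 is 1.51 Å long (0.96).

Next in view is the saddle point. Where does the transition state lie? The transition state comes at 66% of the stretch of the path in which the bonds change. And what do the bonds around C5 and C6 look like at that point? 66% into the stretch of the path in which the bonds change, the electronic energy at B3LYP-D3(BJ)/def2-SVP in the gas phase stands at 77.9 kcal/mol above the complex of the two partners; N2-C6 is 1.50 Å long (bond order 0.88), C5-N1 is 2.33 Å long (0.37), C5-N2 is 2.07 Å long (0.44).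

How high is this saddle point? The calculation assigns it a barrier in electronic energy above the complex of the two partners at B3LYP-D3(BJ)/def2-SVP in the gas phase that comes to 77.9 kcal/mol. Alongside stands a barrier in electronic energy above the complex of the two partners at ωB97M-V/def2-TZVP//B3LYP-D3(BJ)/def2-SVP in the gas phase that comes to 79.6 kcal/mol. The blind forecast of 55.0 kcal/mol for the barrier in electronic energy above the complex of the two partners at B3LYP-D3(BJ)/def2-SVP in the gas phase was 22.9 kcal/mol too low. As for the position of the saddle point, the blind forecast that the transition state would be late holds: judged by how far the bond changes have come, the transition state is late.

Do the bonds change together or one after the other? N2-C6 is half changed at 34% of the stretch of the path in which the bonds change, and C5-N2 is half changed at 63% of that stretch. C5-N1 is half changed at 73% of that stretch. Concerning the pair N2-C6 and C5-N2, the blind forecast that N2-C6 would change before C5-N2 along the path holds: along the path C5-N2 lags behind N2-C6. Of the two bonds that form, along the path C5-N1 lags behind N2-C6.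

How many stages does the path have? The blind forecast that the path would run in two stages does not hold: the path has a single stage.

What remains to look at is how the ethyl carbon C5 stands between the two nitrogens N1 and N2. 98% into the stretch of the path in which the bonds change, the electronic energy at B3LYP-D3(BJ)/def2-SVP in the gas phase stands at 46.6 kcal/mol above the complex of the two partners; N2-C6 is 1.43 Å long (bond order 1.01), C5-N1 is 1.91 Å long (0.84), C5-N2 is 2.43 Å long (0.05). At 98% of that stretch the path is not yet at its end: the energy there lies 49.5 kcal/mol above the minimum at the product end of the path. The step has a -2.9 kcal/mol reaction energy in electronic energy between the minima at the two ends of the path at B3LYP-D3(BJ)/def2-SVP in the gas phase.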